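Notes to self, reading off the drawing, where the groups around the reacting atoms can be taken straight from the labels: `CCOC(=O)/[CH:10]=[CH:7]/C.C[C:1](=[O:5])[O:2][OH:4]>>CCOC(=O)[C@H:10]1[C@H:7](C)[O:4]1.C[C:1]([OH:5])=[O:2]`. As drawn, from left to right, this step is an epoxidation of an alkene by a peracid (the Prilezhaev reaction).

On the alkene side, C10 bears the ethyl ester group and one hydrogen, and C7 bears a methyl group and one hydrogen. C7 and C10 are joined by a double bond, drawn trans, with the ester group and the methyl group on opposite sides of it. So the two alkene carbons carry different groups, and the ester carbonyl sits directly next to C10.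

On the peracid side, C1 bears a methyl group, the doubly bonded O5 and the singly bonded O2. O2 is linked to O4, and O4 holds H4, so the outer oxygen of the peroxide link bears nothing beyond O2 and H4.

O4 is the atom that passes to the alkene. C7-O4 forms and C10-O4 forms, and C7-C10 drops to a single bond. O4 parts with both of its old neighbours: O4-O2 breaks and O4-H4 breaks. H4 goes to the carbonyl oxygen of the peracid, where H4-O5 forms. C1-O5 drops to a single bond and O2-C1 rises to a double bond.

New in the products are a three-membered ring of C7, C10 and O4, an epoxide that keeps the ester group on C10 and the methyl group on C7, and acetic acid, whose C1 now bears the hydroxyl oxygen O5 and the carbonyl oxygen O2.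

The geometries come from B3LYP-D3(BJ)/def2-SVP; the barriers, electronic energies in the gas phase, count from the separated molecules. From B3LYP/def2-SVP to B3LYP-D3(BJ)/def2-SVP this step's barrier goes from 19.2 kcal/mol to 14.4 kcal/mol: by -4.8 kcal/mol. Eight of ten of the 149 steps of its class computed alike show a move between -5.4 kcal/mol and -3.5 kcal/mol, with a median of -4.3 kcal/mol: this step lies inside that span. A next step of this class computed alike: its barrier at B3LYP/def2-SVP plus the class's median, give or take 1.1 kcal/mol, is what to expect at B3LYP-D3(BJ)/def2-SVP: it held in eight of ten or more of these steps. For this step the sum is 14.9 kcal/mol and the barrier at B3LYP-D3(BJ)/def2-SVP 14.4 kcal/mol: 0.5 kcal/mol apart, within the allowance.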